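A: Take the groups on the reacting atoms in `[CH:3]1=[CH:2][O:9][CH2:5]1>>[CH:3]([CH:2]=[O:9])=[CH2:5]`. C5 is a methylene end, joined to O9 and to C3, and C2 and C3 carry one hydrogen each. The carbons bear nothing but hydrogen.

B: And the ring?

A: The ring on the left has four members, and oxygen is one of them.

B: Which bonds have to change on the way to the open chain?

A: O9-C5 breaks. O9-C2 rises to a double bond, C3-C5 rises to a double bond, and C2-C3 drops to a single bond. As drawn, from left to right, this step is a four-electron ring opening of a 2H-oxete.

B: What would a forecaster make of this from the drawing alone?

A: The forecaster reasoned that opening so small a ring should help the reaction along. The forecaster thought that oxygen should accept the shifting electrons more readily than a carbon terminus would. Twisting the small ring was thought to be the cost on the other side. It expected a barrier below that of the all-carbon opening. The forecaster reasoned that the carbon-oxygen bond should start shorter than a carbon-carbon bond. It expected the O9-C5 separation at the transition state to stay shorter than the matching separation in the carbocyclic opening.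

B: Start with the breaking bond, then. What does the geometry say?

A: The optimised reactant has an O9-C5 distance of 1.47 Å at the reactant end of the path, and the saddle point has an O9-C5 distance of 1.96 Å at the transition state. The forecast of 1.95 Å for O9-C5 was 0.01 Å too short, which counts as a hit.

B: How do the four bonds look at that point?

A: By bond order is meant the Wiberg bond order in the IAO basis, by charge the IAO charge, at B3LYP-D3(BJ)/def2-SVP. The saddle point carries a bond order of 0.57 for O9-C5 at the transition state, a bond order of 1.39 for O9-C2 and a bond order of 1.30 for C3-C5. Beside these stands a bond order of 1.50 for C2-C3.

B: Where does that put it between the two ends?

A: O9-C5 stands at 43% of its change in bond order, and this is a central transition state.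

B: Does anything interrupt the path?

A: The path has a single stage, with a single imaginary frequency of 838i cm-1 at the saddle point.

B: How high is the climb?

A: The level is ωB97M-V/def2-TZVP//B3LYP-D3(BJ)/def2-SVP in the gas phase and the energies are given in electronic energy with zero-point energy, unless something else is named; a barrier is counted from the minimum at the reactant end of the path. The calculation gives a barrier of 27.3 kcal/mol in electronic energy with zero-point energy above the minimum at the reactant end of the path at ωB97M-V/def2-TZVP//B3LYP-D3(BJ)/def2-SVP in the gas phase. The blind forecast of 25.0 kcal/mol for the barrier in electronic energy with zero-point energy above the minimum at the reactant end of the path at ωB97M-V/def2-TZVP//B3LYP-D3(BJ)/def2-SVP in the gas phase was 2.3 kcal/mol too low.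

B: And where does the step end?

A: The path ends at the open chain, with a reaction energy of -25.7 kcal/mol in electronic energy with zero-point energy between the minima at the two ends of the path at ωB97M-V/def2-TZVP//B3LYP-D3(BJ)/def2-SVP in the gas phase.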